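Let us begin with what is drawn. The first partner is `N/[CH:3]=[C:5](/N)[CH2:2]N`. C3 and C5 share a double bond, and each of them carries an amino group. C2 hangs on C5; it is a saturated carbon with a third amino group and with H2. The second partner is `[NH:7]=[CH2:9]`, with N7 doubly bonded to C9 and only hydrogens around them. The product is `N[CH:3]([CH2:9][NH2:7])/[C:5](N)=[CH:2]\N`.

Now the bookkeeping. C9-C3 forms. N7-H2 forms. C2-H2 breaks. The double bond drawn at C5-C3 drops to a single bond, C2-C5 rises to a double bond, and C9-N7 drops to a single bond. Count the reacting atoms round and we get C3, C5, C2, H2, N7, C9, so the transition state is a ring of six atoms.

What would one expect from the drawings alone? The forecaster reasoned that the amino group on C5 pushes electron density onto C3, and it reasoned that C9 offers the electrophilic end of a small imine. The carbon-carbon bond should therefore start to form while H2 still stays on C2. The forecaster pictured positive character building at C5 and negative character at N7, and it thought that N7 pulls H2 across only then. It thought that the amino group on C2 makes that hydrogen shift easy once it starts. One saddle point was expected, with a path that would effectively run in two stages through it. The forecaster judged that the saddle should lie near the middle of the overall progress. With so well matched a pair, the forecaster expected a barrier below that of simple alkene versions of this reaction.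

Before we walk along the path, two conventions. On the bonds, by bond order is meant the Wiberg bond order in the IAO basis, by charge the IAO charge. On the energies, barriers are counted from the complex of the two partners; unless something else is named they are given in electronic energy, in the gas phase, at B3LYP-D3(BJ)/def2-SVP.

We start at the reactant end and look at how the two new contacts stand against the old bond to H2: at 2% of the stretch of the path in which the bonds change the electronic energy at B3LYP-D3(BJ)/def2-SVP in the gas phase is 9.1 kcal/mol above the complex of the two partners, with C9-C3 at 2.56 Å (bond order 0.06), N7-H2 at 1.92 Å (0.06), C2-H2 at 1.11 Å (0.86).

Next we ask where the top lies. The calculation finds that the transition state comes at 44% of the stretch of the path in which the bonds change. On its position: the blind forecast that the transition state would be central holds: judged by how far the bond changes have come, the transition state is central.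

How high is the top? The calculation gives a barrier of 27.8 kcal/mol in electronic energy above the complex of the two partners at B3LYP-D3(BJ)/def2-SVP in the gas phase. On the same geometry it gives a barrier of 33.8 kcal/mol in electronic energy above the complex of the two partners at ωB97M-V/def2-TZVP//B3LYP-D3(BJ)/def2-SVP in the gas phase. On the height: the blind forecast of 18.0 kcal/mol for the barrier in electronic energy above the complex of the two partners at B3LYP-D3(BJ)/def2-SVP in the gas phase came out 9.8 kcal/mol too low.

Now we pass over the top and look for where H2 sits and how the carbon-carbon contact stands: at 75% of the stretch of the path in which the bonds change the electronic energy at B3LYP-D3(BJ)/def2-SVP in the gas phase is 12.9 kcal/mol above the complex of the two partners, with C9-C3 at 1.98 Å (bond order 0.71), N7-H2 at 1.04 Å (0.85), C2-H2 at 1.92 Å (0.07).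

Which of the two events comes first, the carbon-carbon bond or the loss of H2 from C2? On the sequence: the blind forecast that C9-C3 would change before C2-H2 along the path has the numbers leaning against it: past the top they put C2-H2 ahead, though not by enough on every measure for a firm call.

That leaves the shape of the whole path, and here the forecast that the path would run in two stages does not hold: along the path the bonds change in one stage.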